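The reaction as drawn is `O=C[C:5]([CH:6]=[CH2:8])=[CH2:9].c1cncc(C[CH:4]=[O:7])c1>>O=C[C:5]1=[CH:6][CH2:8][O:7][C@@H:4](Cc2cccnc2)[CH2:9]1`. On the left, a formyl group sits on C5, the inner carbon that joins the two carbon-carbon double bonds of the diene unit, and C6 next to it carries only hydrogen. C8 and C9 are methylene ends. In the other molecule the aldehyde carbon C4 bears a methylene link to a pyridine ring, and O7 is its carbonyl oxygen. As drawn, from left to right, this step is a hetero-Diels-Alder reaction of a diene with a heterodienophile. C9-C4 forms and C8-O7 forms. The product holds a six-membered ring with one oxygen atom. C5-C6 rises to a double bond, while C9-C5, C6-C8 and C4-O7 each drop to a single bond.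

The forecaster reasoned that a carbonyl group would be a reluctant partner, because its carbon-oxygen pi bond was strong and polarized. It reasoned that this aldehyde would carry no extra activation beyond a mildly inductive pyridylmethyl group. The forecaster argued that the formyl group on C5 would draw density out of the diene. It expected little donor-acceptor stabilization from that mismatch. The forecaster concluded that these features should work against the step. On the reaction energy, the forecaster reasoned that two pi bonds would be traded for two new single bonds, one of them a strong carbon-oxygen bond. It expected the formyl conjugation to remain in the product. It expected the strong carbonyl pi bond and the diene conjugation to be lost. The forecaster concluded that the step should run clearly downhill, though less so than an all-carbon case.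

Turning to energies, what follows is electronic energy at ωB97M-V/def2-TZVP on geometries from B3LYP-D3(BJ)/def2-SVP in the gas phase, with each barrier counted from the separated molecules, wherever nothing else is named. This step's numbers are for its exo transition state. The calculation finds a barrier of 23.2 kcal/mol at ωB97M-V/def2-TZVP//B3LYP-D3(BJ)/def2-SVP in the gas phase, in electronic energy, above the separated molecules. The blind forecast of 28.0 kcal/mol for the barrier in electronic energy above the separated molecules at ωB97M-V/def2-TZVP//B3LYP-D3(BJ)/def2-SVP in the gas phase came out 4.8 kcal/mol too high.

A second starting point is the complex that the two molecules form on meeting. The same saddle point then carries a barrier of 29.1 kcal/mol at ωB97M-V/def2-TZVP//B3LYP-D3(BJ)/def2-SVP in the gas phase, in electronic energy, above the complex of the two partners. Counted from the complex of the two partners the barrier in electronic energy at B3LYP-D3(BJ)/def2-SVP in the gas phase is 7.3 kcal/mol higher than counted from the separated molecules. The depth of the complex is no sharp number here: in a double-zeta basis close partners borrow each other's basis functions, and that lowers both the complex and the transition state by a few kcal/mol against the separated molecules. The level of theory is the next variable, with the structures left in place. Keeping the structures of the saddle point and of the minima on both sides as B3LYP-D3(BJ)/def2-SVP gave them, the barrier in electronic energy above the separated molecules in the gas phase is 17.3 kcal/mol at B3LYP-D3(BJ)/def2-SVP, 20.7 kcal/mol at B3LYP-D3(BJ)/def2-TZVP, 19.6 kcal/mol at M06-2X/6-31G(d), 15.5 kcal/mol at PBE0-D3(BJ)/def2-SVP and 23.2 kcal/mol at ωB97M-V/def2-TZVP. Each level can then be held against the level of the geometry itself. From B3LYP-D3(BJ)/def2-SVP to B3LYP-D3(BJ)/def2-TZVP//B3LYP-D3(BJ)/def2-SVP the barrier, counted from the separated molecules, rises by 3.4 kcal/mol; both barriers are in electronic energy in the gas phase. In the second comparison, from B3LYP-D3(BJ)/def2-SVP to M06-2X/6-31G(d)//B3LYP-D3(BJ)/def2-SVP the barrier, counted from the separated molecules, rises by 2.3 kcal/mol; both barriers are in electronic energy in the gas phase. In the third, from B3LYP-D3(BJ)/def2-SVP to PBE0-D3(BJ)/def2-SVP//B3LYP-D3(BJ)/def2-SVP the barrier, counted from the separated molecules, falls by 1.8 kcal/mol; both barriers are in electronic energy in the gas phase.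

A continuum medium around the molecules comes last. The barrier, counted from the separated molecules, rises by 1.2 kcal/mol on the way from the gas phase into a conductor-like polarizable continuum model of toluene, at B3LYP-D3(BJ)/def2-SVP, in electronic energy. Next, the barrier, counted from the separated molecules, rises by 2.5 kcal/mol on the way from the gas phase into a conductor-like polarizable continuum model of acetonitrile, at B3LYP-D3(BJ)/def2-SVP, in electronic energy. Finally, the barrier, counted from the separated molecules, rises by 1.9 kcal/mol on the way from the gas phase into the SMD (solvation model based on density) continuum model of acetonitrile, at B3LYP-D3(BJ)/def2-SVP, in electronic energy.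

The step leads to the ring product. The calculation places it at a -32.9 kcal/mol reaction energy at ωB97M-V/def2-TZVP//B3LYP-D3(BJ)/def2-SVP in the gas phase, in electronic energy, between the separate, relaxed molecules of the two sides. The blind forecast of -21.0 kcal/mol for the reaction energy in electronic energy between the separate, relaxed molecules of the two sides at ωB97M-V/def2-TZVP//B3LYP-D3(BJ)/def2-SVP in the gas phase came out 11.9 kcal/mol too high. The path itself shows a -27.0 kcal/mol reaction energy at ωB97M-V/def2-TZVP//B3LYP-D3(BJ)/def2-SVP in the gas phase, in electronic energy, between the minima at the two ends of the path. The geometry's own level shows a -25.3 kcal/mol reaction energy at B3LYP-D3(BJ)/def2-SVP in the gas phase, in electronic energy, between the minima at the two ends of the path.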